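`Cl[C:4]#[N+:3][O-:2].N#CC/[N:8]=[CH:9]/c1ccccc1>>N#CC[N:8]1[C:4](Cl)=[N:3][O:2][C@H:9]1c1ccccc1`

`Cl[C:4]#[N+:3][O-:2].FC(F)(F)/[N:8]=[CH:9]/c1ccccc1>>FC(F)(F)[N:8]1[C:4](Cl)=[N:3][O:2][C@@H:9]1c1ccccc1`

As drawn, from left to right, either reaction is a 1,3-dipolar cycloaddition of a nitrile oxide to an imine.

The cyanomethyl member and the trifluoromethyl member start from one and the same nitrile oxide. Its chain runs from chlorine through C4 and N3 to O2, with a triple bond between C4 and N3, a formal plus charge on N3 and a formal minus charge on O2. The partner in both is an imine: C9 carries a hydrogen and a phenyl ring and is double-bonded to N8. The bond changes are the same in both reactions. Two bonds form, C4-N8 and O2-C9. Nothing breaks outright. N8-C9 drops to a single bond, and C4-N3 goes from triple to double as drawn, with the formal charges gone from N3 and O2. The one thing changed is the group on N8. In the cyanomethyl member, N8 carries a methylene that bears a cyano group; in the trifluoromethyl member, it carries a carbon with three fluorines. In both, the group sits directly on an atom that takes on a new bond, and its own atoms stay outside the new ring. Each product is a five-membered ring of O2, N3, C4, N8 and C9. The chlorine stays on C4, the phenyl ring and a hydrogen stay on C9, and C9 is now a stereocentre.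

No lower barrier is named where the two lie within 1.0 kcal/mol; the zero of both barriers is the separated molecules; all barriers here are electronic energies in the gas phase; the geometries come from B3LYP-D3(BJ)/def2-SVP for both levels. The barriers at M06-2X/def2-TZVP are 9.7 kcal/mol for the cyanomethyl member and 11.6 kcal/mol for the trifluoromethyl member; between the two lies a gap of 1.9 kcal/mol, the cyanomethyl member being the lower. At ωB97M-V/def2-TZVP, the cyanomethyl member has a barrier of 6.8 kcal/mol and the trifluoromethyl member one of 8.0 kcal/mol; the gap is 1.2 kcal/mol, and the lower barrier is the cyanomethyl member's. The barriers move by -2.9 kcal/mol for the cyanomethyl member and by -3.6 kcal/mol for the trifluoromethyl member between M06-2X/def2-TZVP and ωB97M-V/def2-TZVP; the gap, the trifluoromethyl member's barrier less the cyanomethyl member's, goes from +1.9 kcal/mol to +1.2 kcal/mol: a move of 0.7 kcal/mol. Across 79 counted pairs of 66 reactions in this class, barriers move by 2.6 kcal/mol in the median, gaps by 0.7 kcal/mol, each taken without its sign; in eight of ten pairs the gap moves by 1.0 kcal/mol at most; 63 of the pairs have a gap that is called at M06-2X/def2-TZVP: at ωB97M-V/def2-TZVP the order is kept in 55 of these, turned round in none and too close to call in 8; this pair is among those counted. When a further pair of the class is taken up, the estimate of the gap at ωB97M-V/def2-TZVP is the gap at M06-2X/def2-TZVP, to within 1.0 kcal/mol in eight cases of ten; against a gap's 0.7 kcal/mol, a barrier's own median move is 2.6 kcal/mol: twice as much or more; how true either level is lies outside these numbers. With 0.7 kcal/mol, the move of this pair's gap lies within the allowance of 1.0 kcal/mol; and the order stands: the lower barrier is the cyanomethyl member's at M06-2X/def2-TZVP and at ωB97M-V/def2-TZVP.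

How often such an estimate holds was counted on some computed cases of the class; for further cases it may hold less often.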